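Question: for the step `c1(ccc(/[N:2]=[CH:6]\c2ccc(OCc3cccc(c3)Br)cc2)cc1)F.[C:1](=O)([OH:9])[C@@H]1CCC[N:5]1/[CH:4]=[CH:11]/C>>[N+:5]1(/[C@H]([C:1](=O)[O-:9])CCC1)=[CH:4]/[C@@H:11]([C@@H:6](c1ccc(OCc2cc(Br)ccc2)cc1)[NH:2]c1ccc(cc1)F)C`, what is meant by the barrier, and how high is it?

Two bonds form, C6-C11 and N2-H9, and one breaks, H9-O9. The new carbon-carbon bond joins C11 of the enamine to C6 of the imine. H9 is bonded to O9 of the carboxylic acid in the reactants and to N2 in the product. In the product C4-C11 falls to a single bond, N2-C6 becomes single, and N5-C4 turns into a double bond. The product carries a formal positive charge on N5 and a formal negative charge on O9.

As drawn, the step is an addition of a proline enamine to an imine.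

Two matters are open. Which kind of energy goes into the figure? And from where is the barrier counted: from the two molecules apart, or from the pair that they form?

For the figures in this answer, numbers mean gas-phase electronic energy, measured from the separate molecules, except where stated. The coordinates and energies were obtained with OrbMol v2, a neural network potential.

On that footing this step has an 8.4 kcal/mol barrier, in electronic energy, above the isolated molecules. The path was traced from a single starting conformer.

The next question is what happens to this figure when the vibrations enter. The treatment of low modes after Grimme places the entropy of each vibration between that of a harmonic oscillator and that of a free rotor, the softer the vibration, the closer to the rotor, while zero-point energy and enthalpy stay harmonic. Next comes a 25.9 kcal/mol barrier, in free energy (298 K and 1 atm, low modes after Grimme), above the isolated molecules. Put as a shift, free energy instead of electronic energy raises the barrier counted from the isolated molecules by 17.5 kcal/mol.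

Now the second question, the zero of the count. Two molecules that meet can form a pair, and that pair offers a zero of its own. Counting from the two partners' complex instead of the isolated molecules puts 13.2 kcal/mol on the electronic barrier. The calculation arrives at a 21.6 kcal/mol barrier, in electronic energy, above the two partners' complex. Beside it stands a 24.1 kcal/mol barrier, in free energy, above the two partners' complex.

What remains is the product side. The step has a 5.8 kcal/mol reaction energy, in electronic energy, between the two end minima (counted from the reactants' complex, not from the separated molecules). The potential stands in for ωB97M-V with def2-TZVPD. A fit to DFT on steps of this kind lowered the energy of the saddle point by three tenths of a kcal/mol. Zero-point energy is not part of the electronic energies, and a hydrogen moves in this step.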